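Bonds to make and break, by label, in `CC(=O)c1ccc([C:4]2=[CH:6][O:9][C:7]2(C)C)cc1>>CC(=O)c1ccc([C:4]([CH:6]=[O:9])=[C:7](C)C)cc1`: O9-C7 breaks, C6-C4 drops to a single bond, O9-C6 rises to a double bond and C4-C7 rises to a double bond. No pair of atoms that was apart in the reactant ends up joined, so this is a ring opening with one real break, and the rest is bond order shuffling between neighbours.

The reactant is a four-membered ring of three carbons and one oxygen, with one carbon-carbon double bond inside the ring. C4, at one end of that double bond, carries a benzene ring, and an acetyl group stands para to the point of attachment on that benzene ring. C6, at the other end, carries one hydrogen and is bonded to the ring oxygen O9. C7 is the saturated ring carbon and bears two methyl groups.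

The product is an open chain, and what is new in it is easy to note: C6 and O9 make up an aldehyde group attached to C4, and C7 is now an alkene carbon, with its two methyl groups at the far end of the new double bond.

Of this reaction's class 58 reactions are computed by us and summarised on a card (the numbers of one class's reactions, counted together); each is, as drawn, a four-electron ring opening of a 2H-oxete; these reactions all start from 2H-oxete, 3-methyl-2H-oxete, or a 2,2-dimethyl-2H-oxete with a group at position 3. The level is ωB97M-V/def2-TZVP//B3LYP-D3(BJ)/def2-SVP in the gas phase, the energies are electronic, and a barrier counts from the minimum at the reactant end of the path. The card's barriers have a median of 27.9 kcal/mol; eight of ten lie between 25.6 kcal/mol and 30.1 kcal/mol. Tried on its own members, each left out in turn, the median of the others misses the calculated barrier by 1.4 kcal/mol on the mean; 76% of these estimates lie within two kcal/mol. Left out in its turn, this reaction is given 28.0 kcal/mol. Calculated, this reaction's barrier is 27.7 kcal/mol. The range of eight in ten of the card's barriers has this one inside it. Estimate and calculation lie 0.3 kcal/mol apart, the estimate too high; on the mean the card errs by 1.4 kcal/mol, so this miss is the smaller. At the saddle point, for O9-C7 eight of ten of the card's reactions have 2.06 Å to 2.12 Å, the card estimates 2.09 Å, and the calculation gives 2.09 Å.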